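What bonds have to be made and broken in `FC(F)(F)[C:9]#[N+:5][O-:1].COC[C:7]#[CH:8]>>COC[c:7]1[o:1][n:5][c:9](C(F)(F)F)[cH:8]1`, and what can I say about its barrier?

The step drawn here, read from left to right, is a 1,3-dipolar cycloaddition of a nitrile oxide to an alkyne. Two bonds form, C9-C8 and O1-C7, and the drawing breaks none outright. Take the two molecules in turn. The nitrile oxide `[O-:1][N+:5]#[C:9]C(F)(F)F` has C9 triple-bonded to N5 and N5 single-bonded to O1, with a formal plus charge on N5 and a formal minus charge on O1. C9 carries the trifluoromethyl group. The alkyne `[CH:8]#[C:7]COC` has its triple bond between C7 and C8. C8 is the terminal carbon and bears a hydrogen, while C7 bears the methoxymethyl group, whose methylene stands between C7 and the ether oxygen. O1 bonds to C7, the carbon with that group, and C9 bonds to the terminal C8. The product `COC[c:7]1[cH:8][c:9](C(F)(F)F)[n:5][o:1]1` is an isoxazole, a five-membered ring of O1, N5, C9, C8 and C7. In it C9-N5 and C8-C7, triple in the reactants, are ring bonds, and the product as drawn carries no formal charge.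

One level serves throughout, B3LYP-D3(BJ)/def2-SVP, and the energies are electronic; the zero of every barrier is the separated molecules; a solvent model enters by single points alone, on the geometries optimised in the gas phase. This step's barrier is 6.5 kcal/mol in the gas phase and 8.5 kcal/mol in a conductor-like polarizable continuum model of acetonitrile: the change of medium shifts the barrier by +2.0 kcal/mol. Among the steps counted for the class, 285 in all, the shift of the barrier has +2.0 kcal/mol as its median and +1.1 kcal/mol to +2.9 kcal/mol as the span of eight in ten; this step is one of the counted; it lies within that span. Turning to a further step of this class, to get the barrier in the conductor-like model of acetonitrile, add 2.0 kcal/mol to the one in the gas phase, the margin being 0.9 kcal/mol, the farthest that the span runs from its median; what the margin covers is the shift's spread among the counted steps, not a model's error. For the step at hand, 6.5 kcal/mol plus 2.0 kcal/mol gives 8.5 kcal/mol, the very value computed in the conductor-like model of acetonitrile, to the tenth; the barrier in the gas phase, left as it is, lies 2.0 kcal/mol from the value computed in the conductor-like model of acetonitrile.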